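Notes to self on the ring closure between `C/[N+:4]([O-:1])=[CH:5]/C1CC1` and `C[C:7]#[C:9]Br`, giving `C[N:4]1[O:1][C:9](Br)=[C:7](C)[C@H:5]1C1CC1`.

Bonds that change: C5-C7 forms and O1-C9 forms. Those are the two new bonds, and nothing is marked as breaking outright. Inside the partners, C5-N4 drops to a single bond and C7-C9 drops to a double bond. Reading the drawn structures: O1 carries the formal negative charge, N4 the formal positive charge, and C5 is the carbon that bears the cyclopropyl group. In the alkyne, C7 carries the methyl group and C9 carries the bromine. In the product the bromine-bearing carbon ends up next to oxygen and the methyl-bearing carbon next to C5. The product ring as drawn has five members: N4, O1, C9, C7, C5. At the transition state the reacting atoms form a ring of five atoms as well.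

Questions I want answered while walking the path. Where along the bond changes does the transition state lie? How long are the two new bonds there, and how far has each of them come? Do the bonds change in one go or in separate stages? How high is the barrier?

Conventions, so I do not trip over them later: by bond order is meant the Wiberg bond order in the IAO basis, by charge the IAO charge. And for energies: unless something else is named, an energy here is an electronic energy at B3LYP-D3(BJ)/def2-SVP in the gas phase, and a barrier is counted from the complex of the two partners.

On the overall shape, along the path the bonds change in one stage. That settles the stage question; now to the top of the profile. Locating it on the path, the transition state lies at 39% of the stretch of the path in which the bonds change. Things to look at in the molecule there are the two gaps, carbon to carbon and oxygen to carbon, and their bond orders. In the calculation, 39% into the stretch of the path in which the bonds change, the electronic energy at B3LYP-D3(BJ)/def2-SVP in the gas phase stands at 15.9 kcal/mol above the complex of the two partners; C5-C7 is 2.29 Å long (bond order 0.28), O1-C9 is 2.10 Å long (0.31). Comparing the progress of the two new bonds, at the transition state, C5-C7 and O1-C9 are about equally far along. On the position of the saddle point, judged by how far the bond changes have come, the transition state is early.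

The height itself: the path's own level gives a barrier in electronic energy above the complex of the two partners at B3LYP-D3(BJ)/def2-SVP in the gas phase that comes to 15.9 kcal/mol. A single-point check on the same geometry yields a barrier in electronic energy above the complex of the two partners at ωB97M-V/def2-TZVP//B3LYP-D3(BJ)/def2-SVP in the gas phase that comes to 18.8 kcal/mol.

Past the top, the thing to mark is where each new bond reaches its midpoint. For the carbon-carbon contact, C5-C7 is half changed at 54% of the stretch of the path in which the bonds change. For the oxygen-carbon contact, O1-C9 is half changed at 57% of that stretch.

Last stop is the product end of the stretch. What to check there: the lengths of the two ring bonds, their bond orders, and where the energy stands relative to the starting complex. The computed path says that 98% into the stretch of the path in which the bonds change, the electronic energy at B3LYP-D3(BJ)/def2-SVP in the gas phase stands at 31.2 kcal/mol below the complex of the two partners; C5-C7 is 1.60 Å long (bond order 0.92), O1-C9 is 1.43 Å long (0.99).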